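`C[Si](C)(C)C[C:5]1=[CH:3][C@:1]2(C)[N:2]=[N:9][C@H:6]1[N:4]=[N:10]2`

A methyl group sits on the bridgehead C1, hydrogens sit on the bridgehead C6 and on C3, and a trimethylsilylmethyl group sits on C5, which is bonded to C6, in the reaction as drawn: `C[Si](C)(C)C[C:5]1=[CH:3][C@:1]2(C)[N:2]=[N:9][C@H:6]1[N:4]=[N:10]2>>C[Si](C)(C)C[c:5]1[cH:6][n:9][n:2][c:1](C)[cH:3]1.[N:4]#[N:10]`. The step drawn here, read from left to right, is a retro-Diels-Alder loss of dinitrogen from the bicyclic adduct of an azine and an alkyne. The reactant, `C[Si](C)(C)C[C:5]1=[CH:3][C@:1]2(C)[N:2]=[N:9][C@H:6]1[N:4]=[N:10]2`, has three two-atom bridges between C1 and C6, each with a double bond as drawn: C3-C5, N9-N2 and N10-N4. Within these bridges, C3, N2 and N10 are the atoms bonded to C1, while C5, N9 and N4 are those bonded to C6. The product side holds two molecules. One, `C[c:1]1[cH:3][c:5](C[Si](C)(C)C)[cH:6][n:9][n:2]1`, is a pyridazine, a six-membered ring with two adjacent nitrogen atoms. The other, `[N:4]#[N:10]`, is dinitrogen. Two bonds of the reactant are gone in the products, C1-N10 and N4-C6, and no pair of atoms that is unbonded in the reactant is bonded in the products. The N10-N4 double bond becomes the triple bond of dinitrogen. C1-N2, C1-C3, C6-N9 and C6-C5, single as drawn in the reactant, are ring bonds of the pyridazine, and so are C3-C5 and N9-N2, double as drawn in the reactant. Electronic energies in the gas phase are used throughout; each reaction energy is taken between the separate, relaxed molecules of the two sides; only the level of the energy changes: the geometries are those of B3LYP-D3(BJ)/def2-SVP. The reaction energy of this step is -64.7 kcal/mol at B3LYP/def2-SVP, -58.9 kcal/mol at B3LYP-D3(BJ)/def2-SVP: a shift of +5.8 kcal/mol. Over 44 counted steps of this class, the shift has its median at +5.1 kcal/mol; +5.0 kcal/mol to +5.3 kcal/mol holds eight of ten; this step is among those counted and lies over that span. As to a further step of the class, the estimate of the reaction energy at B3LYP-D3(BJ)/def2-SVP is the value at B3LYP/def2-SVP plus 5.1 kcal/mol, give or take 0.2 kcal/mol, as far as that span reaches from the median; the margin is on the shift between the two levels alone, not on how accurate either level is. Worked on this step, -64.7 kcal/mol plus 5.1 kcal/mol makes -59.6 kcal/mol; the calculation at B3LYP-D3(BJ)/def2-SVP has -58.9 kcal/mol, 0.7 kcal/mol away, outside the margin.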